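`FC(F)[C:8]#[N+:4][S-:7].C[C:3]1=[CH:1]CCCC1=O>>C[C@@:3]12C(=O)CCC[C@@H:1]1[S:7][N:4]=[C:8]2C(F)F`

`C[C:8]#[N+:4][S-:7].C[C:3]1=[CH:1]CCCC1=O>>C[C:8]1=[N:4][S:7][C@@H:1]2CCCC(=O)[C@:3]12C`

The two reactions shown share their class: either one, taken from left to right as drawn, is a 1,3-dipolar cycloaddition of a nitrile sulfide to an alkene.

In the difluoromethyl member and the methyl member alike, the left-hand side holds the same ring ketone: six carbon atoms form its ring, a double bond joins C3 to C1, and C3 carries a methyl group and is bonded to the carbonyl carbon. Opposite it stands the nitrile sulfide, a chain of the three atoms C8, N4 and S7, with a triple bond between C8 and N4, a positive formal charge on N4 and a negative one on S7. The right-hand side of each reaction is a single molecule with no formal charges. It has two rings, one of five atoms holding sulfur and nitrogen and one of six carbon atoms. Two new bonds appear in both reactions: C8-C3 forms and S7-C1 forms. C3-C1 drops to a single bond and is shared by the two rings. C8-N4 is triple on the left-hand side and double on the right-hand side. Neither reaction parts two bonded atoms completely. The one group that is changed is the substituent on C8: difluoromethyl in the difluoromethyl member, methyl in the methyl member. On the left-hand side it sits directly on C8, an atom whose bonds change. On the right-hand side it sits on that same atom, now a ring member, and stands outside the ring.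

The four reaction energies are electronic energies, computed for the gas phase; reaction energies are ranked with their signs, the more negative being the lower, and not ranked at 1.0 kcal/mol or less apart; both reaction energies are defined alike: the difference between the separate, relaxed molecules of the two sides, with the left-hand side subtracted; at neither level is a structure relaxed again: reactants and products stand as optimised at B3LYP-D3(BJ)/def2-SVP.

Taken at B3LYP/def2-SVP, the reaction energy is -34.5 kcal/mol in the difluoromethyl member's case and -25.7 kcal/mol in the methyl member's; the difluoromethyl member's reaction energy is the lower of the two, by 8.8 kcal/mol.

The difluoromethyl member's reaction energy at B3LYP-D3(BJ)/def2-SVP amounts to -46.8 kcal/mol, the methyl member's to -37.3 kcal/mol; the difluoromethyl member's reaction energy is the lower of the two, by 9.5 kcal/mol.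

Subtracting the difluoromethyl member's reaction energy from the methyl member's gives the energy of a formal exchange: the methyl member's reaction forwards, the difluoromethyl member's backwards.

As the level changes, the difluoromethyl member's reaction energy shifts by -12.3 kcal/mol, the methyl member's by -11.6 kcal/mol; the difference was +8.8 kcal/mol and becomes +9.5 kcal/mol: a change of 0.7 kcal/mol.

For this class the count runs over 1,131 pairs, which draw on 621 reactions: a pair's difference changes by a median of 0.9 kcal/mol, against 10.1 kcal/mol for a reaction energy alone, both as sizes; in eight pairs out of ten the change is 1.9 kcal/mol or less; for the 879 pairs that can be ranked at B3LYP/def2-SVP, the ranking at B3LYP-D3(BJ)/def2-SVP is the same in 792, reversed in 6 and too close to call in 81; that count includes this pair.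

In the case of one more pair from this class, the difference at B3LYP/def2-SVP is kept as the estimate at B3LYP-D3(BJ)/def2-SVP, with 1.9 kcal/mol either way covering eight cases out of ten; of the 879 ranked pairs the ranking survives in 792; the 0.9 kcal/mol of a difference compares with 10.1 kcal/mol for a reaction energy on its own: at least double; agreement between the two settings is counted; the accuracy of either level is a separate matter.

Carried over unchanged, this pair's difference would be off by 0.7 kcal/mol, within the 1.9 kcal/mol allowed; at B3LYP/def2-SVP as at B3LYP-D3(BJ)/def2-SVP, the lower reaction energy belongs to the difluoromethyl member.

How often such an estimate holds was counted on some computed cases of the class; for further cases it may hold less often.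

With the geometries unchanged, a better level, ωB97M-V/def2-TZVP, gives reaction energies of -54.2 kcal/mol for the difluoromethyl member and -45.2 kcal/mol for the methyl member.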